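The substituents on the reacting atoms can be read directly from the reaction as drawn: `CC(=O)[N-:9]/[N+:7](C)=[N:6]/C.C[C:1]#[C:5]Br>>CC(=O)[N:9]1[N:7](C)[N:6](C)[C:1](C)=[C:5]1Br`. As drawn, from left to right, this step is a 1,3-dipolar cycloaddition of an azimine to an alkyne. The azimine is an open chain of three nitrogen atoms. N9, at one end, carries an acetyl group and the formal negative charge. N7, in the middle, carries a methyl group and the formal positive charge. N6, at the other end, carries a methyl group and is drawn with a double bond to N7, while the bond between N7 and N9 is drawn single. In the alkyne, C5 carries a bromine atom and C1 carries a methyl group. The two alkyne carbons thus bear different substituents, and so do the two ends of the nitrogen chain. The pairing as drawn places the methyl-bearing N6 on the methyl-bearing C1, and the acetyl-bearing N9 on the bromine-bearing C5. N6-C1 and N9-C5 are the two new bonds. N6-N7 drops to a single bond, and C1-C5 drops from a triple to a double bond. The product contains a five-membered ring of three nitrogen atoms and two carbon atoms. It is drawn without formal charges, and the ring's one double bond joins the carbon bearing the methyl group to the carbon bearing the bromine atom. Electronic energies in the gas phase, barriers from the separated molecules; both levels on geometries from B3LYP-D3(BJ)/def2-SVP. This step's barrier reads 18.4 kcal/mol at B3LYP/def2-SVP and 8.2 kcal/mol at B3LYP-D3(BJ)/def2-SVP, a move by -10.2 kcal/mol. Of its class 255 steps are computed alike: for them that move has a median of -8.8 kcal/mol, and eight of ten lie between -10.2 kcal/mol and -7.4 kcal/mol: this step lies at the lower edge of that span. The barrier at B3LYP/def2-SVP with the class's median added came within 1.4 kcal/mol of the barrier at B3LYP-D3(BJ)/def2-SVP in eight of ten or more of these steps: allow for as much on a next step of the class. This step's own sum, 9.6 kcal/mol, misses its barrier at B3LYP-D3(BJ)/def2-SVP by 1.4 kcal/mol: within the allowance.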